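Start with the bonds in this step, drawn here: `[Pd:3]<-1([c:1]2cccc3ccc(cc32)CC2N[S@@](=O)ON=2)(<-[C:2]2N(C=CN2C(C)C)C(C)C)(<-[CH:6](=[CH2:5]1)C(OC)=O)[Br:4]>>[Pd:3]<-1<-2(<-[C:2]3N(C=CN3C(C)C)C(C)C)([C@H:6]([CH2:5][c:1]13c1cc(ccc1cc[cH]23)CC1=NO[S@](=O)N1)C(OC)=O)[Br:4]`. In the drawing C1-C5 forms while Pd3-C5 breaks and Pd3-C1 loosens. The step is the shift of an aryl carbon from palladium to a bound alkene. The carbon C1 belongs to a naphthalene, and elsewhere on that naphthalene a methylene links a ring built from carbon, two nitrogens, oxygen and sulfur; none of the atoms in that ring carries a label. The alkene is C6-C5, with a methyl ester on C6 and C5 as the terminal methylene. Pd3 holds that alkene side-on and is bonded directly to C1. The ligands of Pd3 at the start include a diisopropyl imidazolylidene carbene and bromide. In the end drawing, C5 is a methylene between C6 and C1, and C6 is bonded to Pd3 and carries the ester. Both energies and geometries were obtained with the neural network potential OrbMol v2.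

The drawing leaves some questions open. Which groups stand across the metal from each other? Does the alkene have to turn before C1 can reach C5? What does Pd3 hold once the ring has moved? At the start C1 stands across Pd3 from Br4, at the end C6 from C2, and no rearranged form was calculated. The alkene starts in the plane of the other ligands, so no turn from an upright form is in the barrier. At the end the ring that moved is held side-on by Pd3, through C1 and a neighbouring carbon, drawn as two arrows.

How far must C5 travel toward C1, and how much does Pd3 let go of each carbon along the way? C1-C5 runs from 2.70 Å through 1.95 Å at the saddle point to 1.52 Å. In the reactant form Pd3-C1 is 2.03 Å, at the transition state 2.10 Å. In the reactant form Pd3-C5 is 2.30 Å, at the transition state 2.31 Å, in the product form 2.73 Å. Next come the alkene carbons and the remaining ligands. C6-C5 goes from 1.36 Å through 1.43 Å at the saddle to 1.53 Å. Pd3-C6 passes from 2.12 Å at the transition state to 2.08 Å in the product form. Pd3-C2 moves from 1.99 Å in the reactant form to 2.04 Å at the transition state and to 2.09 Å in the product form. Pd3-Br4 runs from 2.53 Å in the reactant form to 2.46 Å at the saddle and to 2.44 Å in the product form. OrbMol v2 was fitted to ωB97M-V/def2-TZVPD; a small network taught at that level on similar steps corrected its electronic energies.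

How steep is the step, and how far down does it end? The measure is gas-phase electronic energy, from the starting form. The step needs a climb of 12.5 kcal/mol to the saddle point. A single starting conformer underlies the barrier. Counted from the start, the final form is 10.5 kcal/mol lower. The product form faces a barrier of 23.0 kcal/mol for the way back. The earlier and later steps of the cycle were left out.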